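How high is the barrier of this ring closure at each level of theory on one set of optimised structures, and what reaction energy does each level give?

In `O=[C:4]=[CH:9]/[CH:8]=[C:7](/c1ccncc1)[CH:6]=[CH2:5]>>O=[C:4]1[CH2:5][CH:6]=[C:7](c2ccncc2)[CH:8]=[CH:9]1`, the oxygen sits on C4, which is doubly bound to C9 as the end of a ketene. C9 and C8 each carry one hydrogen. C7 bears a pyridine ring, joined through the carbon opposite its nitrogen, and a vinyl group made of C6 and C5, with C5 as its methylene end. C4 and C5 stand at the two ends of the open chain, and the new bond C4-C5 joins them. Along the chain, C4-C9 drops to a single bond and C9-C8 rises to a double bond. C8-C7 drops to a single bond, C7-C6 rises to a double bond, and C6-C5 drops to a single bond. The product as drawn has a six-membered ring, with the oxygen on C4 and the pyridine ring on C7.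

As drawn, from left to right, this step is a six-electron ring closure of a dienylketene to a cyclohexa-2,4-dienone.

The saddle point and the minima on both sides were optimised at B3LYP-D3(BJ)/def2-SVP, and each of the other levels is a single point on those geometries. What does going to each of these levels do to the barrier? How high is the barrier at each? What reaction energy belongs to each?

For what follows, the level is B3LYP-D3(BJ)/def2-SVP in the gas phase and the energies are given in electronic energy, unless something else is named; a barrier is counted from the minimum at the reactant end of the path. Among the other levels, one functional comes with one basis set and a second functional with two. The first of these functionals opens the account: going from B3LYP-D3(BJ)/def2-SVP to M06-2X/def2-TZVP//B3LYP-D3(BJ)/def2-SVP, in electronic energy in the gas phase, raises the barrier, counted from the minimum at the reactant end of the path, by 4.0 kcal/mol. For the second functional with its first basis set, going from B3LYP-D3(BJ)/def2-SVP to ωB97X-D/6-311+G(d,p)//B3LYP-D3(BJ)/def2-SVP, in electronic energy in the gas phase, raises the barrier, counted from the minimum at the reactant end of the path, by 3.8 kcal/mol. With its second basis set, going from B3LYP-D3(BJ)/def2-SVP to ωB97X-D/def2-TZVP//B3LYP-D3(BJ)/def2-SVP, in electronic energy in the gas phase, raises the barrier, counted from the minimum at the reactant end of the path, by 3.9 kcal/mol.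

Now the barriers themselves, in the same order of levels. With the saddle point and the minima on both sides kept as optimised at B3LYP-D3(BJ)/def2-SVP, the barrier in electronic energy above the minimum at the reactant end of the path in the gas phase comes to 6.8 kcal/mol at B3LYP-D3(BJ)/def2-SVP, 10.8 kcal/mol at M06-2X/def2-TZVP, 10.6 kcal/mol at ωB97X-D/6-311+G(d,p) and 10.7 kcal/mol at ωB97X-D/def2-TZVP.

The remaining question concerns the two ends of the path. The ring closure comes with a -27.8 kcal/mol reaction energy in electronic energy between the minima at the two ends of the path at B3LYP-D3(BJ)/def2-SVP in the gas phase. Next stands a -26.5 kcal/mol reaction energy in electronic energy between the minima at the two ends of the path at M06-2X/def2-TZVP//B3LYP-D3(BJ)/def2-SVP in the gas phase. Then come a -29.4 kcal/mol reaction energy in electronic energy between the minima at the two ends of the path at ωB97X-D/6-311+G(d,p)//B3LYP-D3(BJ)/def2-SVP in the gas phase and a -28.6 kcal/mol reaction energy in electronic energy between the minima at the two ends of the path at ωB97X-D/def2-TZVP//B3LYP-D3(BJ)/def2-SVP in the gas phase.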